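What could the forecaster see? Only the drawn structures, the list of changing bonds, the level and the medium. It saw no geometry and no energy. I read the same drawing.

The reaction is `C=[C:7]([CH2:8][C:5](=O)C(C)N)[CH2:6]C>>CC(N)[C:5](=O)[CH2:6]C.C=[C:7]=[CH2:8]`. The reactant is `C=[C:7]([CH2:6]C)[CH2:8][C:5](=O)C(C)N`. In it, C7 is an alkene carbon. C7 carries the ethyl group through C6 and the methylene C8. C8 is bonded to the carbonyl carbon C5. The products are the ketone `C[CH2:6][C:5](=O)C(C)N` and `C=[C:7]=[CH2:8]`. I take the bonds one at a time. C6-C5 forms. C8-C5 breaks. C6-C7 breaks. C8-C7 rises to a double bond. The four reacting atoms C5, C6, C7 and C8 make a ring of four at the saddle point. I commit to that picture and go on.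

Now the forecast. The forecaster reasoned that a thermal four-centre rearrangement of this electron count would have no easy closed-shell option. It reasoned that the migrating carbon, a saturated alkyl carbon, would be poor at holding two partial bonds at once. The forecaster thought the carbonyl group could help somewhat by accepting the incoming alkyl group. It reasoned that two sigma bonds would be traded for one sigma bond and one pi bond. The forecaster concluded that the barrier should be very high. It expected a central transition state. It expected the forming bond and the breaking bond at C6 to be stretched to alike lengths, and it guessed that the forming one would be slightly the longer.

Then the calculation. I look at the geometry of the four-membered ring. The saddle point shows C6-C5 at 1.92 Å and C8-C5 at 1.66 Å and C6-C7 at 2.35 Å at the transition state. Between the two bonds at C5, C6-C5 at the transition state, 1.92 Å, is longer than C8-C5, 1.66 Å. Between the two breaking bonds, C8-C5 at the transition state, 1.66 Å, is shorter than C6-C7, 2.35 Å.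

I want bond orders next, and I need a convention: bond orders are Wiberg bond orders in the IAO basis and charges are IAO charges, at B3LYP-D3(BJ)/def2-SVP on the data set's geometries. The calculation gives C6-C5 with a bond order of 0.56 at the transition state and C6-C7 with a bond order of 0.25. It also gives C8-C5 with a bond order of 0.73 and C8-C7 with a bond order of 1.21. On how much each has changed: C6-C5 has made 57% of its change in bond order, and C6-C7 has made 76% of its change in bond order. For the third bond, C8-C5 has made 26% of its change in bond order. On the two bonds at C5: at the transition state, C8-C5 is less advanced than C6-C5. On the two breaking bonds: C6-C7 is further along than C8-C5 at the transition state. For the average, the three forming and breaking bonds have made 53% of their change in bond order on average at the transition state. The calculation also gives a synchronicity of 0.74 at the transition state.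

Now the energies. The convention: energies are given in electronic energy at B3LYP-D3/TZVP in the gas phase, unless something else is named, and a barrier is counted from the reactant as the data set optimised it on its own. The saddle point and the energies, at B3LYP-D3/TZVP, come from the RGD1 data set, which assigned the saddle point to this reaction with a trained classifier and reports no path followed from it at a DFT level; ours, on the data set's geometries, are the bond orders and charges, at B3LYP-D3(BJ)/def2-SVP. The calculation gives a barrier of 106.2 kcal/mol in electronic energy at B3LYP-D3/TZVP in the gas phase (above the reactant as the data set optimised it on its own). For the balance of the two sides it gives a reaction energy in electronic energy at B3LYP-D3/TZVP in the gas phase (between the molecules of the two sides, each as the data set optimised it on its own) that comes to 31.8 kcal/mol. For the way back it gives a reverse barrier of 74.4 kcal/mol in electronic energy at B3LYP-D3/TZVP in the gas phase (above the separate products, each as the data set optimised it on its own).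

Now the verdicts, item by item. On the barrier: the blind forecast of 66.0 kcal/mol for the barrier in electronic energy at B3LYP-D3/TZVP in the gas phase (above the reactant as the data set optimised it on its own) came out 40.2 kcal/mol too low. On the position of the transition state: the blind forecast that the transition state would be central holds: the transition state is central. On the forming bond: the blind forecast of 2.20 Å for C6-C5 at the transition state came out 0.28 Å too long. On the breaking bond at C6: the forecast of 2.10 Å for C6-C7 came out 0.25 Å too short.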